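`CO[C@:3]12[CH:11]=[CH:8][C@H:1]([O:10][C:6]1=O)[CH:2]=[C:7]2c1cccs1>>CO[c:3]1[cH:11][cH:8][cH:1][cH:2][c:7]1-c1cccs1.O=[C:6]=[O:10]`

`CO[C@:3]12[CH:11]=[CH:8][C@H:1]([O:10][C:6]1=O)[CH:2]=[C:7]2C(F)(F)F>>CO[c:3]1[cH:11][cH:8][cH:1][cH:2][c:7]1C(F)(F)F.O=[C:6]=[O:10]`

Read from left to right, both reactions drawn here are of one class: each is a retro-Diels-Alder loss of carbon dioxide from the bicyclic adduct of a 2-pyrone and an alkyne.

One change separates the two structures: the group on C7 is a 2-thienyl group in the 2-thienyl member and a trifluoromethyl group in the trifluoromethyl member. Everything else in the drawing is shared. Each reactant is a bridged bicycle with C3 and C1 as its bridgeheads. C3 carries a methoxy group, C1 a hydrogen. Three bridges join them: C11 and C8, doubly bonded to each other; C7 and C2, also doubly bonded; and the lactone unit, with the carbonyl carbon C6 on C3 and the ring oxygen O10 on C1.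

Two bonds break, C3-C6 and C1-O10, and no bond forms between atoms that were unbonded. The carbon ring C3, C11, C8, C1, C2, C7 stays in one piece and is drawn as a benzene ring in the product. O10-C6 rises to a double bond, so C6 leaves with both its oxygens as carbon dioxide.

Now the position of the changed group. Its bond to C7 stays intact, and C7 neither gains nor loses a neighbour. C7 is bonded directly to C3, so the group sits next to an atom that loses a bond. C1, the other bridgehead, is reached from C7 through C2.

Besides carbon dioxide, the 2-thienyl member gives a methoxybenzene with the 2-thienyl group on the adjacent ring carbon. The trifluoromethyl member gives the methoxybenzene with the trifluoromethyl group in that position.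

Electronic energy and the gas phase apply to every barrier here; a gap is called only where it is larger than 1.0 kcal/mol; a barrier means, for both members, the height above the reactant at its lowest located minimum; the energies at both levels rest on the geometries optimised at B3LYP-D3(BJ)/def2-SVP.

At B3LYP/def2-SVP one finds a barrier of 11.5 kcal/mol for the 2-thienyl member and of 13.0 kcal/mol for the trifluoromethyl member: the 2-thienyl member has the lower barrier, by 1.5 kcal/mol.

The 2-thienyl member comes to a barrier of 11.9 kcal/mol at B3LYP-D3(BJ)/def2-SVP, the trifluoromethyl member to one of 12.8 kcal/mol; the gap, 0.9 kcal/mol, is too close to call.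

The 2-thienyl member's barrier moves by +0.4 kcal/mol from B3LYP/def2-SVP to B3LYP-D3(BJ)/def2-SVP, the trifluoromethyl member's by -0.2 kcal/mol; the gap, the trifluoromethyl member's barrier less the 2-thienyl member's, goes from +1.5 kcal/mol to +0.9 kcal/mol: a move of 0.6 kcal/mol.

Across 329 counted pairs of 247 reactions in this class, a single barrier moves by a median of 0.3 kcal/mol, the gap of a pair by a median of 0.1 kcal/mol, signs left aside; eight of ten gaps stay within 0.3 kcal/mol; the order that is called at B3LYP/def2-SVP, in 126 pairs, stands at B3LYP-D3(BJ)/def2-SVP in 116, is turned round in none and is too close to call in 10; the class's count takes in this pair too.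

As for a further pair of this class, take the gap at B3LYP/def2-SVP as the estimate of the gap at B3LYP-D3(BJ)/def2-SVP, usually to within 0.3 kcal/mol; against a gap's 0.1 kcal/mol, a barrier's own median move is 0.3 kcal/mol: twice as much or more; these numbers leave aside how near either level comes to the truth.

For this pair the gap's move is 0.6 kcal/mol: beyond the 0.3 kcal/mol that covers eight cases of ten; the order of the two is called at B3LYP/def2-SVP and too close to call at B3LYP-D3(BJ)/def2-SVP.

How often such an estimate holds was counted on some computed cases of the class; for further cases it may hold less often.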